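`C=[C:6](C(N)=O)[C:9]#[N:4]`

Notes to self on the nitrile to isonitrile shift. The bonds change inside a ring of three atoms: C6, C9 and N4. In the reactant C6 holds the cyano carbon C9, and N4 sits at the outer end of the cyano group. In the product C6 holds N4, and C9 is the terminal atom. C6-N4 forms and C6-C9 breaks, in the same step.

The two members are `C=[C:6](C(N)=O)[C:9]#[N:4]>>C=[C:6](C(N)=O)[N+:4]#[C-:9]` for the carbamoyl member and `C=N[C:6](=C)[C:9]#[N:4]>>C=N[C:6](=C)[N+:4]#[C-:9]` for the methylideneamino member. The one change is the group on C6. C6 is an atom of the ring, the one that takes part in both changing bonds, and the varied group is attached directly to it. The methylene end on C6 is the same in both.

Open questions: how high is the barrier in each member? What charge sits on C6 at the saddle point, right beside the swapped group? Where does the step end in energy?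

Convention for everything below: the level is ωB97M-V/def2-TZVP//B3LYP-D3(BJ)/def2-SVP in the gas phase and the energies are given in electronic energy, unless something else is named; a barrier is counted from the minimum at the reactant end of the path. For the barrier, the calculation gives that going from the carbamoyl member to the methylideneamino member lowers the barrier in electronic energy above the minimum at the reactant end of the path at ωB97M-V/def2-TZVP//B3LYP-D3(BJ)/def2-SVP in the gas phase by 4.0 kcal/mol, from 55.9 kcal/mol to 51.9 kcal/mol.

Now the transition states. One more convention: by bond order is meant the Wiberg bond order in the IAO basis, by charge the IAO charge, at B3LYP-D3(BJ)/def2-SVP. On the position along the path, the calculation finds that the transition state is central in both members. On how the two bonds share the change, the two members are about the same in the mean share of their change in bond order that the two forming and breaking bonds have made and the synchronicity, all at the transition state.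

The swapped group stands on C6. That atom's charge is the next thing to look at, and the calculation says that the charge on C6 at the transition state of the methylideneamino member, 0.20 e, is more positive than that at the transition state of the carbamoyl member, 0.05 e. The migrating cyano unit in the carbamoyl member shows C9 with a charge of -0.06 e at the transition state of the carbamoyl member and N4 with a charge of -0.19 e. In the methylideneamino member the same unit shows C9 with a charge of -0.08 e at the transition state of the methylideneamino member and N4 with a charge of -0.21 e.

What remains is the end of the step, the isonitrile minimum set against the nitrile minimum. Here the calculation gives that the reaction energy in electronic energy between the minima at the two ends of the path at ωB97M-V/def2-TZVP//B3LYP-D3(BJ)/def2-SVP in the gas phase for the methylideneamino member, 17.7 kcal/mol, is lower than that for the carbamoyl member, 19.7 kcal/mol.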